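The forecaster thought of a ring set free as benzene on seeing `Clc1cccc([C@H:6]2[CH2:7][C@H:4]3[CH:8]=[CH:5][C@@H:2]2[CH:10]=[CH:3]3)c1>>Clc1cccc([CH:6]=[CH2:7])c1.[cH:4]1[cH:8][cH:5][cH:2][cH:10][cH:3]1`. The step drawn here, read from left to right, is a retro-Diels-Alder loss of an alkene from a bicyclooctadiene to an arene.

The drawing settles what can be read without numbers. C6 carries the chlorophenyl group and C7 is a methylene. C2 is joined to C6, and C4 is joined to C7. The bonds that break are C2-C6 and C4-C7. C6-C7 rises to a double bond in the vinyl group of the product, and the double bonds C8-C5 and C10-C3 of the reactant end up inside the benzene ring. What remains open is how far each bond stretches at the transition state, what that point looks like and what height the barrier reaches.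

The forecaster reasoned that the two breaking bonds would differ. Stretching C2-C6 should create benzylic character at C6. The forecaster expected the aryl ring to delocalize that character. It argued that C7, a plain methylene, would get no such help. C2-C6 should therefore be clearly the longer of the two at the transition state, and C4-C7 should stay the shorter one. The forecaster judged that stretching pronounced enough to call the transition state central. For the barrier, the forecaster pictured a partial radical at C6. It reasoned that the aryl group would ease the climb a little by stabilizing that radical. The forecaster judged the height of the barrier from these points.

What has to be known first is where the two bonds start. The optimised reactant has a C4-C7 distance of 1.57 Å at the reactant end of the path and a C2-C6 distance of 1.59 Å.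

How far apart are these atoms at the saddle point? The calculation finds a C4-C7 distance of 1.94 Å at the transition state. The forecast of 2.22 Å for C4-C7 came out 0.28 Å too long. For the other breaking bond the answer is a C2-C6 distance of 2.27 Å. The forecast of 2.50 Å for C2-C6 came out 0.23 Å too long. C2-C6 at the transition state, 2.27 Å, is longer than C4-C7, 1.94 Å.

How much of each bond remains at those distances? The charges are IAO charges and the bond orders are of Wiberg's kind, in the IAO basis, at B3LYP-D3(BJ)/def2-SVP. The bond order of C2-C6 at the transition state, 0.38, is smaller than that of C4-C7, 0.57. What is happening meanwhile in the ring and in the bridge? Around C4 the computed structure shows a C4-C8 bond order of 1.17 at the transition state and a C4-C3 bond order of 1.16. Around C2 it shows a C5-C2 bond order of 1.23 and a C2-C10 bond order of 1.23. The two drawn ring double bonds and the bridge show a C8-C5 bond order of 1.67, a C10-C3 bond order of 1.67 and a C6-C7 bond order of 1.34.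

How far has each breaking bond come, then? C4-C7 stands at 40% of its change in bond order, and C2-C6 stands at 59% of its change in bond order. C2-C6 is further along than C4-C7 at the transition state. The two breaking bonds have made 50% of their change in bond order on average at the transition state. As to the look of that point, the blind forecast that the transition state would be central holds: the transition state is central.

Does the path pause anywhere on the way? Along the path the bonds change in one stage, with a synchronicity of 0.81 at the transition state. The motion across the saddle point comes with a single imaginary frequency of 567i cm-1. C4-C7 makes up 69% of the stretching of the two breaking bonds in the imaginary mode, and C2-C6 makes up 31% of the stretching of the two breaking bonds in the imaginary mode.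

What do the two carbons of the departing bridge carry? The calculation places -0.09 e on C6 at the reactant end of the path beside -0.14 e on C6 at the transition state. The methylene end has -0.23 e on C7 at the reactant end of the path beside -0.26 e on C7 at the transition state.

The question of energy remains: where does the path end, and how high is the saddle point? Unless something else is named, an energy here is an electronic energy at B3LYP-D3(BJ)/def2-TZVP on geometries from B3LYP-D3(BJ)/def2-SVP in the gas phase, and a barrier is counted from the reactant at its lowest located minimum. The step has a reaction energy in electronic energy between the separate, relaxed molecules of the two sides at B3LYP-D3(BJ)/def2-TZVP//B3LYP-D3(BJ)/def2-SVP in the gas phase that comes to -14.2 kcal/mol.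

Does the medium move the saddle point? Going from the gas phase to a conductor-like polarizable continuum model of acetonitrile at B3LYP-D3(BJ)/def2-SVP, in electronic energy, moves the barrier, counted from the reactant at its lowest located minimum, by 0.8 kcal/mol, which counts as about the same. Going from the gas phase to a conductor-like polarizable continuum model of toluene at B3LYP-D3(BJ)/def2-SVP, in electronic energy, moves the barrier, counted from the reactant at its lowest located minimum, by 0.4 kcal/mol, which counts as about the same.

And how does the height depend on the method? The barrier in electronic energy above the reactant at its lowest located minimum in the gas phase, always with the saddle point and the minima on both sides as optimised at B3LYP-D3(BJ)/def2-SVP, comes to 23.6 kcal/mol at B3LYP-D3(BJ)/def2-SVP, 23.5 kcal/mol at B3LYP-D3(BJ)/6-31G(d), 28.5 kcal/mol at M06-2X/6-311+G(d,p), 31.5 kcal/mol at ωB97X-D/6-311+G(d,p) and 21.3 kcal/mol at B3LYP-D3(BJ)/def2-TZVP. The blind forecast of 30.0 kcal/mol for the barrier in electronic energy above the reactant at its lowest located minimum at B3LYP-D3(BJ)/def2-TZVP//B3LYP-D3(BJ)/def2-SVP in the gas phase came out 8.7 kcal/mol too high. With the geometries unchanged, a better level, ωB97M-V/def2-TZVP, gives this step a barrier of 31.8 kcal/mol and a reaction energy of -2.7 kcal/mol.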